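What sits on the reacting atoms? Read it off the reaction as you see it drawn: `C[Si](C)(C)C[C:7]1=[CH:9][O:1][C:4]1(C)C>>C[Si](C)(C)C[C:7](=[C:4](C)C)[CH:9]=[O:1]`. C4 carries two methyl groups, C7 carries a methylene group that bears the trimethylsilyl group, and C9 carries one hydrogen. As drawn, from left to right, this step is a four-electron ring opening of a 2H-oxete.

What is the molecule on the left? It is a four-membered ring of one oxygen and three carbons, with one carbon-carbon double bond inside the ring. In that ring, O1 links C9 to C4, C7 is joined to C4, and the double bond lies between C7 and C9. And the molecule on the right? It is an open-chain aldehyde: C9 is the carbonyl carbon, it stands on C7, and C7 is doubly bonded to C4, which still holds its two methyl groups. Which bond is gone? O1-C4 breaks, and the ring opens with it. Which bonds are new? You find no pair of atoms joined on the right that was unjoined on the left. What you find instead are three changes of drawn order. O1-C9 rises to a double bond. C7-C4 rises to a double bond. C9-C7 drops to a single bond.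

The two levels differ in how the energy is computed, not in the structures: the geometries are those of B3LYP-D3(BJ)/def2-SVP; electronic energies in the gas phase are used throughout; a reaction energy is the difference between the reactant and the product, each at its lowest located minimum. At B3LYP-D3(BJ)/def2-SVP this step's reaction energy is -24.0 kcal/mol; at ωB97M-V/def2-TZVP it is -19.5 kcal/mol: a shift of +4.5 kcal/mol. Within the class, over 319 counted steps, shifts run from +2.6 kcal/mol to +5.8 kcal/mol in eight cases of ten, with a median of +4.3 kcal/mol; this step is among those counted and lies inside that span. With a further step of this class in hand, its reaction energy at B3LYP-D3(BJ)/def2-SVP plus 4.3 kcal/mol stands for the one at ωB97M-V/def2-TZVP; 1.7 kcal/mol is the margin, that span's farthest reach from its median; the margin is on the shift between the two levels alone, not on how accurate either level is. On this step: -24.0 kcal/mol plus 4.3 kcal/mol gives -19.7 kcal/mol; the calculation at ωB97M-V/def2-TZVP has -19.5 kcal/mol, 0.2 kcal/mol away, inside the margin.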